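Question: how high is the barrier of the step below, and what number does each kind of energy give for one and the same saddle point?

Two bonds change in `C1CC1[S-:9].COC(OC)[S:8][S:4]C>>C[S:4][S:9]C1CC1.COC(OC)[S-:8]`: S9-S4 forms and S4-S8 breaks. The reactant `[S-:9]C1CC1` is a three-membered carbon ring with one negatively charged sulfur on it. That sulfur is S9. In the partner `COC(OC)[S:8][S:4]C`, S4 carries a methyl group, and S8 stands on the carbon that bears two methoxy groups. On the product side, S4 keeps its methyl group and is bonded to S9 in `CSSC1CC1`, while S8 carries the negative charge in `COC([S-])OC`.

As drawn, from left to right, this step is a thiol-disulfide exchange, in which a thiolate attacks one sulfur of a disulfide and the other sulfur leaves as a thiolate. This calculation treats one thiolate anion and one disulfide in a continuum model of the solvent, with no explicit solvent molecule and with no thiol or added base.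

One saddle point lies between these two ends, and its barrier can be quoted as several numbers. How high is it in bare electronic energy? Where does it stand in each further kind of energy? And where does the step lead?

Here the level is ωB97M-V/def2-TZVP//B3LYP-D3(BJ)/ma-def2-SVP (with p functions on hydrogen) in a conductor-like polarizable continuum model of water, energies are told in electronic energy and a barrier is measured from the separated molecules, save where something else is named; the geometries were optimised in that medium too.

The calculation gives the step a barrier of 7.3 kcal/mol above the separated molecules, in electronic energy at ωB97M-V/def2-TZVP//B3LYP-D3(BJ)/ma-def2-SVP (with p functions on hydrogen) in a conductor-like polarizable continuum model of water.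

The next term to bring in is zero-point energy. Zero-point energy is the vibrational energy that a molecule keeps even in its vibrational ground state. With that term, the step shows a barrier of 7.4 kcal/mol above the separated molecules, in electronic energy with zero-point energy at ωB97M-V/def2-TZVP//B3LYP-D3(BJ)/ma-def2-SVP (with p functions on hydrogen) in a conductor-like polarizable continuum model of water. Going from electronic energy to electronic energy with zero-point energy at B3LYP-D3(BJ)/ma-def2-SVP (with p functions on hydrogen) in a conductor-like polarizable continuum model of water moves the barrier, counted from the separated molecules, by 0.1 kcal/mol: the two values count as about the same.

Enthalpy is the next kind of energy, and in it the step shows a barrier of 7.7 kcal/mol above the separated molecules, in enthalpy at ωB97M-V/def2-TZVP//B3LYP-D3(BJ)/ma-def2-SVP (with p functions on hydrogen) in a conductor-like polarizable continuum model of water. Going from electronic energy to enthalpy at B3LYP-D3(BJ)/ma-def2-SVP (with p functions on hydrogen) in a conductor-like polarizable continuum model of water moves the barrier, counted from the separated molecules, by 0.4 kcal/mol: the two values count as about the same.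

Free energy comes next, at first in the harmonic treatment, where the step shows a barrier of 17.6 kcal/mol above the separated molecules, in free energy (harmonic, 1 atm) at ωB97M-V/def2-TZVP//B3LYP-D3(BJ)/ma-def2-SVP (with p functions on hydrogen) in a conductor-like polarizable continuum model of water. Going from electronic energy to free energy (harmonic, 1 atm) at B3LYP-D3(BJ)/ma-def2-SVP (with p functions on hydrogen) in a conductor-like polarizable continuum model of water raises the barrier, counted from the separated molecules, by 10.3 kcal/mol.

The treatment of the low modes is the next setting, and with the low modes after Grimme the step shows a barrier of 19.6 kcal/mol above the separated molecules, in free energy (low modes after Grimme, 1 atm) at ωB97M-V/def2-TZVP//B3LYP-D3(BJ)/ma-def2-SVP (with p functions on hydrogen) in a conductor-like polarizable continuum model of water. Going from electronic energy to free energy (low modes after Grimme, 1 atm) at B3LYP-D3(BJ)/ma-def2-SVP (with p functions on hydrogen) in a conductor-like polarizable continuum model of water raises the barrier, counted from the separated molecules, by 12.3 kcal/mol.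

The standard state is the remaining setting. In the harmonic treatment, the other standard state gives a barrier of 15.7 kcal/mol above the separated molecules, in free energy (harmonic, 1 M) at ωB97M-V/def2-TZVP//B3LYP-D3(BJ)/ma-def2-SVP (with p functions on hydrogen) in a conductor-like polarizable continuum model of water. Going from electronic energy to free energy (harmonic, 1 M) at B3LYP-D3(BJ)/ma-def2-SVP (with p functions on hydrogen) in a conductor-like polarizable continuum model of water raises the barrier, counted from the separated molecules, by 8.4 kcal/mol. With the low modes after Grimme, that standard state gives a barrier of 17.7 kcal/mol above the separated molecules, in free energy (low modes after Grimme, 1 M) at ωB97M-V/def2-TZVP//B3LYP-D3(BJ)/ma-def2-SVP (with p functions on hydrogen) in a conductor-like polarizable continuum model of water. Going from electronic energy to free energy (low modes after Grimme, 1 M) at B3LYP-D3(BJ)/ma-def2-SVP (with p functions on hydrogen) in a conductor-like polarizable continuum model of water raises the barrier, counted from the separated molecules, by 10.4 kcal/mol.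

The step leads to the two products. It has a reaction energy of -6.6 kcal/mol between the minima at the two ends of the path, in electronic energy at ωB97M-V/def2-TZVP//B3LYP-D3(BJ)/ma-def2-SVP (with p functions on hydrogen) in a conductor-like polarizable continuum model of water. It also shows a reaction energy of -5.2 kcal/mol between the minima at the two ends of the path, in electronic energy at B3LYP-D3(BJ)/ma-def2-SVP (with p functions on hydrogen) in a conductor-like polarizable continuum model of water.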